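The case begins at the reactant end of the path, with the two molecules of `C1CC1[N+:4](=[CH2:7])[O-:6].C[C:2](C)=[CH:8]C(=O)C(F)(F)F>>C[C:2]1(C)[CH2:7][N:4](C2CC2)[O:6][C@@H:8]1C(=O)C(F)(F)F`. In the first molecule, N4 carries a formal positive charge and is bonded to the cyclopropyl ring, to O6, which carries a formal negative charge, and by a double bond to the methylene carbon C7. In the second molecule, C2 bears two methyl groups and is joined by a double bond to C8, which bears one hydrogen and the trifluoroacetyl group. The step drawn here, read from left to right, is a 1,3-dipolar cycloaddition of a nitrone to an alkene.

The product as drawn holds a new ring of five atoms, C2, C7, N4, O6 and C8, and neither N4 nor O6 carries a formal charge there. Two bonds form, C7-C2 and O6-C8; C7-N4 drops to a single bond and C2-C8 drops to a single bond. The methyl groups stay on C2, the trifluoroacetyl group stays on C8 and the cyclopropyl ring stays on N4. The transition state that the calculation locates is exo, with the trifluoroacetyl group as reference group, and s-cis; its reacting atoms form a ring of five.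

Throughout, by bond order is meant the Wiberg bond order in the IAO basis. Unless something else is named, barriers are counted from the complex of the two partners and given in electronic energy, in the gas phase, at B3LYP-D3(BJ)/def2-SVP. The pairs to watch along the path are C7 with C2 and O6 with C8. Once 1% of the stretch of the path in which the bonds change lies behind, the electronic energy at B3LYP-D3(BJ)/def2-SVP in the gas phase has come to 7.4 kcal/mol above the complex of the two partners; C7-C2 measures 2.63 Å (bond order 0.07), O6-C8 measures 2.65 Å (0.04).

Where does the transition state lie? The transition state lies at 37% of the stretch of the path in which the bonds change. The saddle point comes out as a 17.1 kcal/mol barrier above the complex of the two partners, in electronic energy at B3LYP-D3(BJ)/def2-SVP in the gas phase. Beside it stands a 20.1 kcal/mol barrier above the complex of the two partners, in electronic energy at ωB97M-V/def2-TZVP//B3LYP-D3(BJ)/def2-SVP in the gas phase.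

How far have the two forming bonds come at the transition state? The two forming bonds have made 38% of their change in bond order at the transition state, on average: by that measure (under 40% early, over 60% late) it is early; where it lies on the way, in per cent of the stretch, is another measure. Which of the two new bonds has come further there? At the transition state, O6-C8 is less advanced than C7-C2.

Do C7-C2 and O6-C8 change together or one after the other? Along the path C7-C2 changes before O6-C8. Taking each bond in turn, C7-C2 has made half of its change by 36% of the stretch of the path in which the bonds change, and O6-C8 has made half of its change by 72% of that stretch. The path runs in two stages through a single transition state, with no minimum between them.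

Past the saddle point, the pairs to look at are still C7 with C2 and O6 with C8. Once 99% of the stretch of the path in which the bonds change lies behind, the electronic energy at B3LYP-D3(BJ)/def2-SVP in the gas phase has come to 2.5 kcal/mol above the complex of the two partners; C7-C2 measures 1.56 Å (bond order 0.94), O6-C8 measures 1.55 Å (0.86). From the point at 99% of that stretch the energy has 7.1 kcal/mol yet to fall to the minimum at the product end of the path. The calculation gives a -4.6 kcal/mol reaction energy between the minima at the two ends of the path, in electronic energy at B3LYP-D3(BJ)/def2-SVP in the gas phase.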